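In `C[O:1][C:2][CH2:3]C(OC)OC` the carbon C2 has two neighbours and no hydrogen: the methoxy oxygen O1 on one side, C3 on the other. C3 carries two hydrogens, one of them H3, and a carbon bearing two methoxy groups and one hydrogen. The step as drawn is `COC(OC)[CH2:3][C:2][O:1]C>>COC(OC)/[CH:3]=[CH:2]/[O:1]C`.

The step drawn here, read from left to right, is a 1,2-shift of hydrogen in a singlet carbene.

H3 moves from C3 to C2: the H3-C3 bond breaks, the H3-C2 bond forms, and C3-C2 rises to a double bond. How high is the saddle point on this path, and how many numbers can stand for that height?

An energy needs a convention. Unless something else is named, an energy here is an electronic energy at ωB97M-V/def2-TZVP on geometries from B3LYP-D3(BJ)/def2-SVP in the gas phase and a barrier is counted from the reactant at its lowest located minimum. For this shift of H3, the calculation finds a barrier that comes to 21.1 kcal/mol above the reactant at its lowest located minimum, in electronic energy at ωB97M-V/def2-TZVP//B3LYP-D3(BJ)/def2-SVP in the gas phase.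

What becomes of this value once the vibrations enter? Zero-point energy is the vibrational energy that a molecule keeps even in its lowest quantum state. Counting it brings a barrier that comes to 18.4 kcal/mol above the reactant at its lowest located minimum, in electronic energy with zero-point energy at ωB97M-V/def2-TZVP//B3LYP-D3(BJ)/def2-SVP in the gas phase. Enthalpy is the next kind, with a barrier that comes to 18.3 kcal/mol above the reactant at its lowest located minimum, in enthalpy at ωB97M-V/def2-TZVP//B3LYP-D3(BJ)/def2-SVP in the gas phase. Free energy comes after it, and there the saddle point has a barrier that comes to 18.7 kcal/mol above the reactant at its lowest located minimum, in free energy (harmonic, 1 atm) at ωB97M-V/def2-TZVP//B3LYP-D3(BJ)/def2-SVP in the gas phase.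

How much hangs on the low modes and the standard state? The treatment of the low modes brings a barrier that comes to 18.5 kcal/mol above the reactant at its lowest located minimum, in free energy (low modes after Grimme, 1 atm) at ωB97M-V/def2-TZVP//B3LYP-D3(BJ)/def2-SVP in the gas phase. Passing to the other standard state, the harmonic treatment gives a barrier that comes to 18.7 kcal/mol above the reactant at its lowest located minimum, in free energy (harmonic, 1 M) at ωB97M-V/def2-TZVP//B3LYP-D3(BJ)/def2-SVP in the gas phase. The same standard state with the low modes treated as before gives a barrier that comes to 18.5 kcal/mol above the reactant at its lowest located minimum, in free energy (low modes after Grimme, 1 M) at ωB97M-V/def2-TZVP//B3LYP-D3(BJ)/def2-SVP in the gas phase.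

What happens when the geometries stay and the method changes? Here on the geometries optimised at B3LYP-D3(BJ)/def2-SVP, the saddle point's and those of the minima on both sides, the barrier in electronic energy above the reactant at its lowest located minimum in the gas phase comes to 21.1 kcal/mol at B3LYP-D3(BJ)/def2-SVP, 21.1 kcal/mol at M06-2X/6-311+G(d,p), 20.4 kcal/mol at M06-2X/def2-TZVP, 20.9 kcal/mol at ωB97X-D/def2-TZVP and 21.1 kcal/mol at ωB97M-V/def2-TZVP. Each method can also be set against the one that produced the geometries. For the first pair, from B3LYP-D3(BJ)/def2-SVP to M06-2X/6-311+G(d,p)//B3LYP-D3(BJ)/def2-SVP the barrier, counted from the reactant at its lowest located minimum, moves by 0.0 kcal/mol: the two values count as about the same; both barriers are in electronic energy in the gas phase. For the next pair, with B3LYP-D3(BJ)/def2-SVP as the reference, M06-2X/def2-TZVP//B3LYP-D3(BJ)/def2-SVP moves the barrier, counted from the reactant at its lowest located minimum, by no more than 0.7 kcal/mol, in electronic energy in the gas phase: the two values count as about the same. For the remaining pair, with B3LYP-D3(BJ)/def2-SVP as the reference, ωB97X-D/def2-TZVP//B3LYP-D3(BJ)/def2-SVP moves the barrier, counted from the reactant at its lowest located minimum, by no more than 0.2 kcal/mol, in electronic energy in the gas phase: the two values count as about the same.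

And what does a continuum around the molecule do? With the first solvent, at B3LYP-D3(BJ)/def2-SVP, in electronic energy, a conductor-like polarizable continuum model of toluene in place of the gas phase moves the barrier, counted from the reactant at its lowest located minimum, by 0.3 kcal/mol: the two values count as about the same. The second model of that solvent completes the pair: at B3LYP-D3(BJ)/def2-SVP, in electronic energy, the SMD (solvation model based on density) continuum model of toluene in place of the gas phase moves the barrier, counted from the reactant at its lowest located minimum, by 0.3 kcal/mol: the two values count as about the same. Turning to the other solvent, at B3LYP-D3(BJ)/def2-SVP, in electronic energy, a conductor-like polarizable continuum model of acetonitrile in place of the gas phase moves the barrier, counted from the reactant at its lowest located minimum, by 0.5 kcal/mol: the two values count as about the same. Its second model closes the series: at B3LYP-D3(BJ)/def2-SVP, in electronic energy, the SMD (solvation model based on density) continuum model of acetonitrile in place of the gas phase moves the barrier, counted from the reactant at its lowest located minimum, by 0.2 kcal/mol: the two values count as about the same.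

Where does the step lead? It ends at `CO/C=C/C(OC)OC`. The path has a reaction energy of -49.4 kcal/mol between the minima at the two ends of the path, in electronic energy at B3LYP-D3(BJ)/def2-SVP in the gas phase. The step shows a reaction energy of -46.3 kcal/mol between the minima at the two ends of the path, in electronic energy at ωB97M-V/def2-TZVP//B3LYP-D3(BJ)/def2-SVP in the gas phase.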